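In `c1cncc([C:4](COC/[CH:2]=[CH:7]/[CH:1]=[CH2:3])=[CH2:9])c1>>c1cncc([C@:4]23COC[C@H:2]2[CH:7]=[CH:1][CH2:3][CH2:9]3)c1`, the bonds that have to be made are C3-C9 and C2-C4. As drawn, from left to right, this step is an intramolecular Diels-Alder reaction. The reactant is a single open-chain ether with two carbon arms on its oxygen. One arm ends in a conjugated diene built from the double bonds C7-C2 and C3-C1, with C2 at the end nearest the oxygen and the terminal methylene carbon C3 at the far end. The C7-C2 double bond is drawn trans. The other arm holds the dienophile, the double bond C9-C4, in which C9 is a terminal methylene carbon and C4 bears a pyridine ring. Three atoms link C2 to C4: a methylene carbon, the oxygen and a second methylene carbon. C3-C9 forms between the two terminal methylene carbons, and C2-C4 closes between the two carbons that carry this link. None of the drawn bonds breaks outright: C3-C1, C7-C2 and C9-C4 each drop to a single bond, while C1-C7 rises to a double bond. The product is a single bicyclic ether. Its six-membered carbocycle holds one double bond, its five-membered ring holds the oxygen, and the two rings share one bond. In this product C4 is a quaternary carbon, C2 carries one hydrogen, and both are stereocentres as drawn. A single level serves throughout, B3LYP-D3(BJ)/def2-SVP in the gas phase, for geometries and harmonic frequencies too; both reaction energies are taken between the reactant and the product, each at its lowest located minimum, the reactant side's energy being taken off the product side's; the class is one in which one molecule becomes another; each species counts as an ideal gas at 1 atm, 298.15 K. This step's reaction energy: -33.3 kcal/mol in electronic energy, -26.2 kcal/mol in free energy; the correction is +7.1 kcal/mol. Of this correction +2.2 kcal/mol is zero-point energy and thermal enthalpy and +4.9 kcal/mol the entropy term. Whatever the class, over 14,077 computed steps in which one molecule becomes another, the largest with 26 non-hydrogen atoms, 0.0 kcal/mol is the median correction, and from -1.7 kcal/mol to +2.8 kcal/mol lie four in five; for any such step of a class not counted here the electronic reaction energy stands as the estimate; margin 2.8 kcal/mol. The 360 steps counted for this class have their median correction at +7.5 kcal/mol, and four in five of the corrections lie between +6.3 kcal/mol and +9.1 kcal/mol; the step told here stands inside that range. The reaction energy in free energy of a further step of this class is estimated by its electronic reaction energy plus 7.5 kcal/mol, the margin being 1.6 kcal/mol, as far as that range reaches from the median; neither margin says how accurate a reaction energy is at this level: each measures the spread of the correction. This step by the coarser rule: -33.3 kcal/mol unchanged, against -26.2 kcal/mol from the calculation, a gap of 7.1 kcal/mol, outside that rule's margin of 2.8 kcal/mol. With the class's median instead, -33.3 kcal/mol plus 7.5 kcal/mol makes -25.8 kcal/mol, 0.4 kcal/mol away from the computed -26.2 kcal/mol, inside the class's margin of 1.6 kcal/mol; of the two the class's rule lands nearer.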